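The carbon skeleton, the substituents and the configuration at each ring carbon stay the same on both sides of this step, and one drawing serves for both ends: `c1ccc([CH2:10][C@H:7]2[CH2:1][C@H:4]([CH2:8][C@H:3]([CH2:2]c3ccccc3)[C@@H:11]2[OH:9])[OH:6])cc1`. No bond forms or breaks: this is a cyclohexane ring passing out of its chair. The moving part is the six-membered ring C4-C8-C3-C11-C7-C1, with benzyl groups on C3 and C7 and hydroxyl groups on C4 and C11. The origin of geometries and energies is the neural network potential OrbMol v2. O6 on C4 is equatorial, C2 on C3 is axial, O9 on C11 is equatorial and C10 on C7 is equatorial in the starting chair.

The forecaster judged the starting chair to be somewhat strained, because the benzyl methylene C2 on C3 pressed against the axial hydrogens on C4 and C7. Taking the unsubstituted ring as a baseline, the forecaster reasoned that leaving the chair would let C2 swing outward and would lower the end energy somewhat. That gain seemed partly offset, as O9 and C10 were forced toward less ideal torsions, with eclipsing along the C3-C11-C7 stretch, and the phenyl rings could lose weak contacts enjoyed in the chair. The forecaster also saw that the hydroxyls on C4 and C11 were trans across the ring and could not reach each other, leaving no new hydrogen bond to rescue the twist-boat. Relief of the axial crowding seemed to arrive only partly at the barrier, where part of the ring had to flatten against eclipsing, and the forecaster therefore placed the barrier near the parent ring's value and the end form somewhat below the parent's.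

The calculation traces the path from the drawing's starting form to its end form. The ring starts as a chair and finishes as a twist-boat. In the chair the ring's puckering amplitude is 0.56 Å, at the top 0.58 Å, in the twist-boat 0.73 Å. The group joined through O6-C4 turns as well. What does the ring pay to leave the chair? The scale is gas-phase electronic energy, from the first minimum. The path climbs over a 9.1 kcal/mol barrier. The barrier comes from a single starting conformer. Counted from the start, the final form is 3.8 kcal/mol higher. The profile also carries 5.3 kcal/mol for the reverse step. The potential imitates ωB97M-V with def2-TZVPD. A chair with an axial group need not be the lower of the ring's two chairs. How does the forecast stand against the calculation? For the barrier the forecast was 10.5 kcal/mol, 1.4 kcal/mol too high. The guess for the end minus the start, 4.0 kcal/mol, proved 0.2 kcal/mol too high. This is the first leg of a ring inversion; the way on to the other chair was not computed.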